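Bonds to make and bonds to break, read off the labels on the board: `COC(=O)C[C:6]([C-:2](C(F)(F)F)[N+:8](C)=[CH2:4])=[O:5]>>COC(=O)C[C:6]1=[C:2](C(F)(F)F)[N:8](C)[CH2:4][O:5]1`. C4-O5 forms, and that is the one new bond we have to draw. N8-C4 drops to a single bond, C6-O5 drops to a single bond, and C2-C6 rises to a double bond. On the left we see a formal plus charge on N8 and a formal minus charge on C2; on the right both are gone. C2 carries the trifluoromethyl group, and C6 carries the methylene that leads to the ester group. The drawn product holds a five-membered ring.

As drawn, from left to right, this step is a ring closure of an acyl azomethine ylide to a 4-oxazoline.

So what do we want to know? How high is the barrier of this step? One saddle point can be quoted as several numbers, all of them correct. Which kind of energy are we quoting, and from which point do we count? Let us take these questions in turn and write each value on the board as it comes.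

We need a convention to begin with: here the level is ωB97M-V/def2-TZVP//B3LYP-D3(BJ)/def2-SVP in the gas phase, energies are told in electronic energy and a barrier is measured from the reactant at its lowest located minimum, save where something else is named. The saddle point of this step stands at a 1.6 kcal/mol barrier above the reactant at its lowest located minimum, in electronic energy at ωB97M-V/def2-TZVP//B3LYP-D3(BJ)/def2-SVP in the gas phase. That is our opening column, the bare electronic energy.

Zero-point energy is the next column. The calculation gives a 1.7 kcal/mol barrier above the reactant at its lowest located minimum, in electronic energy with zero-point energy at ωB97M-V/def2-TZVP//B3LYP-D3(BJ)/def2-SVP in the gas phase. Next to it we note the shift: going from electronic energy to electronic energy with zero-point energy at B3LYP-D3(BJ)/def2-SVP in the gas phase moves the barrier, counted from the reactant at its lowest located minimum, by 0.1 kcal/mol: the two values count as about the same.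

Now we turn to enthalpy. The enthalpy of activation is the change in enthalpy on going from the reactant to the transition state. On the board we write a 1.2 kcal/mol barrier above the reactant at its lowest located minimum, in enthalpy at ωB97M-V/def2-TZVP//B3LYP-D3(BJ)/def2-SVP in the gas phase.

Free energy comes next, in its plain harmonic form. Here the saddle point stands at a 2.1 kcal/mol barrier above the reactant at its lowest located minimum, in free energy (harmonic, 1 atm) at ωB97M-V/def2-TZVP//B3LYP-D3(BJ)/def2-SVP in the gas phase. Going from electronic energy to free energy (harmonic, 1 atm) at B3LYP-D3(BJ)/def2-SVP in the gas phase moves the barrier, counted from the reactant at its lowest located minimum, by 0.5 kcal/mol: the two values count as about the same.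

Two choices remain: the treatment of the low modes and the standard state. With the low modes treated after Grimme, we write a 2.0 kcal/mol barrier above the reactant at its lowest located minimum, in free energy (low modes after Grimme, 1 atm) at ωB97M-V/def2-TZVP//B3LYP-D3(BJ)/def2-SVP in the gas phase. Turning to the other standard state, we write a 2.1 kcal/mol barrier above the reactant at its lowest located minimum, in free energy (harmonic, 1 M) at ωB97M-V/def2-TZVP//B3LYP-D3(BJ)/def2-SVP in the gas phase. Both choices at once give a 2.0 kcal/mol barrier above the reactant at its lowest located minimum, in free energy (low modes after Grimme, 1 M) at ωB97M-V/def2-TZVP//B3LYP-D3(BJ)/def2-SVP in the gas phase.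

From where is all this counted? The drawing holds one molecule, which closes on itself. Every value on the board so far stands on the reactant at its lowest located minimum. The minimum at the reactant end of the path is a starting point of its own, and the count from it comes to a 1.6 kcal/mol barrier above the minimum at the reactant end of the path, in electronic energy at ωB97M-V/def2-TZVP//B3LYP-D3(BJ)/def2-SVP in the gas phase.

Where does the step lead? The step shows a reaction energy that comes to -9.7 kcal/mol between the minima at the two ends of the path, in electronic energy at B3LYP-D3(BJ)/def2-SVP in the gas phase. It also shows a reaction energy that comes to -16.2 kcal/mol between the minima at the two ends of the path, in electronic energy at ωB97M-V/def2-TZVP//B3LYP-D3(BJ)/def2-SVP in the gas phase.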